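What has to be known before anything can be estimated is what is drawn: `c1cccc(c1)C#Cc1cc2[n:3]ccc(n2cc1)=O.c1cc([CH2:2][Br:7])ccc1F>>c1([CH2:2][n+:3]2ccc(n3c2cc(cc3)C#Cc2ccccc2)=O)ccc(cc1)F.[Br-:7]`. The forecaster reasoned at once that two neutral partners would become a cation and an anion. What can be read off the drawing itself? N3 of the substrate forms a bond to C2, the methylene carbon of the fluorobenzyl bromide, and C2-Br7 breaks; the product side holds a ring cation with the formal charge on N3, beside bromide. In kind, the step is an SN2 attack on an alkyl halide by the ring nitrogen of a pyridine-type heteroarene.

What does that cost? The forecaster argued that separated charge would be repaid only once bromide had largely left, so the step should demand energy. And the attacking atom? The forecaster judged N3 a reasonably good nucleophile, and it reasoned that the neighbouring ring nitrogen would push density toward it while the carbonyl group would pull some back. What of the carbon under attack? The aryl ring on C2 should help by delocalizing charge, which should lower the barrier. The forecaster assumed that contacts between the two partners would be partly given up on reaching a linear arrangement of N3, C2 and Br7, and that this would raise the barrier. And the geometry? The forecaster expected a late transition state, with C2-Br7 stretched beyond its normal length. N3-C2 should be fairly well developed, but it should remain long, since the benzylic centre would tolerate a loose transition state.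

All of that is reasoning from structures, and each item needs a number to answer it. A neural network potential named OrbMol v2 produced both energies and geometries. Gas-phase free energy (298 K and 1 atm, low modes treated after Grimme) is meant, counted from the partners' complex, unless noted.

How high does the barrier lie? The computation gives a barrier of 30.7 kcal/mol. The blind forecast of 25.0 kcal/mol for the barrier lay 5.7 kcal/mol too low. The path was followed from a single starting conformer.

The geometry comes next, and GFN2-xTB supplied charges and Wiberg bond orders. What does the new bond, N3-C2, look like? The optimised structures have N3-C2 at 1.50 Å at the product end of the path and N3-C2 at 1.96 Å in the transition structure. The forecast of 2.08 Å for N3-C2 turned out 0.12 Å too long. How far has it formed at the saddle point? The same structure carries an N3-C2 bond order of 0.36.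

What, then, of C2-Br7, the bond that breaks? The saddle point has a C2-Br7 bond order of 0.43. Its length needs two pictures, and the calculation places C2-Br7 at 1.96 Å at the reactant end of the path beside a C2-Br7 distance of 2.61 Å in the transition structure. The forecast of 2.50 Å for C2-Br7 lay 0.11 Å too short. The potential was fitted to ωB97M-V with def2-TZVPD.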